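Which bonds change when `C[S:4]C1CC1.N#Cc1cccc([C:7](=[O:2])[O:9][OH:5])c1>>C[S@:4](C1CC1)=[O:5].N#Cc1cccc([C:7]([OH:2])=[O:9])c1` runs, and how high is the barrier of that step?

S4-O5 and H5-O2 have to form, and O5-H5 and O5-O9 have to break. Good question, so let us take it slowly and read the two reactants as drawn. The sulfide `C[S:4]C1CC1` carries a methyl group and a three-membered cyclopropyl ring on S4. The peroxy acid `N#Cc1cccc([C:7](=[O:2])[O:9][OH:5])c1` has a six-membered benzene ring with a cyano group and, meta to that group, C7. C7 bears a double bond to O2 and a single bond to O9; O9 is joined to O5, and O5 holds H5. So a chain runs from C7 through O9 and O5 to H5. The cyano group and both rings stand outside the bonds that change.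

Now read along that chain. O5 is the atom that ends up on sulfur: S4-O5 forms, and the product `C[S@@:4](=[O:5])C1CC1` draws it as a double bond, with S4 keeping its methyl group and its cyclopropyl ring. O5 parts from both of its old neighbours: O5-O9 breaks and O5-H5 breaks. H5 lands on O2, where H5-O2 forms. That leaves the carboxyl end to be rebuilt. O9 has lost O5, and O9-C7 rises to a double bond. O2 has gained H5, and C7-O2 drops to a single bond. In the acid `N#Cc1cccc([C:7](=[O:9])[OH:2])c1` the two oxygens have exchanged roles: O2 now carries the hydrogen, and O9 is now the carbonyl oxygen. All six bond changes belong to the same step, with one saddle point between the two ends.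

Each number in a solvent rests on single points at the gas-phase geometries, in electronic energy at B3LYP-D3(BJ)/def2-SVP, and is set against the gas phase; the barrier is counted from the complex of the two partners; up to 0.5 kcal/mol counts as about the same. For the transfer of O5 to S4, the calculation gives a barrier of 9.6 kcal/mol in the gas phase. In the conductor-like model acetonitrile lowers the barrier by 1.6 kcal/mol and toluene lowers it by 0.8 kcal/mol. In SMD acetonitrile lowers the barrier by 0.6 kcal/mol and toluene lowers it by 0.3 kcal/mol: the second counts as about the same as in the gas phase. Between the conductor-like model and SMD the barrier differs most for acetonitrile: by 1.0 kcal/mol, SMD's being the higher. The charges are IAO charges. The named atoms are S4 of the sulfide and C7, O2, O9, O5 and H5 of the peroxy acid, and the bonds that change at them are S4-O5, H5-O2, O5-H5, O5-O9, O9-C7 and C7-O2. The named atoms bear 0.56 e more charge, whatever its sign, at the transition state than at the reactant end of the path. Of every 100 steps computed alike whose named atoms bear over 0.10 e more charge, signs aside, at the transition state, acetonitrile in the conductor-like model lowers the barrier in 62, leaves it about the same in 21 and raises it in 17: this step is one of the 62 with the lower barrier; in SMD acetonitrile lowers this step's barrier.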